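One bond to make and one to break: in `COC/[N:2]=[C:3](\C)[O:4][c:9]1ccccc1>>COC[N:2]([C:3](C)=[O:4])[c:9]1ccccc1`, C9-N2 forms and C9-O4 breaks. The starting material is an imidate built around a three-atom chain of N2, C3 and O4. N2 is joined to C3 by a double bond and carries a methoxymethyl group, in which a methylene carbon links N2 to an ether oxygen that ends in a methyl group. C3 stands in the middle of the chain and bears a methyl group of its own. O4 is a singly bonded oxygen that links C3 to C9, and C9 is a carbon of a benzene ring. That ring carries no other substituent. Along the chain, O4-C3 rises to a double bond and C3-N2 drops to a single bond. The product is an amide: C3 is now a carbonyl carbon with O4 as its carbonyl oxygen, and N2 bears three carbon groups, namely the acetyl group through C3, the benzene ring through C9, and the methoxymethyl group.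

This reaction's class has a card (the numbers of one class's reactions, counted together), which rests on 54 reactions of our own computing; each is, as drawn, a Chapman rearrangement; all of them start from an imidate with an aromatic ring on its oxygen and a carbon group on its nitrogen. The level is ωB97M-V/def2-TZVP//B3LYP-D3(BJ)/def2-SVP in the gas phase, the energies are electronic, and a barrier counts from the minimum at the reactant end of the path. The card's barriers: median 44.4 kcal/mol; eight in ten from 39.5 kcal/mol to 46.8 kcal/mol. On its own members, one left out at a time, the card's estimate errs by 2.8 kcal/mol on the mean and stays within two kcal/mol for 39% of them. For this reaction the estimate, the median of the other members, is 44.4 kcal/mol. This reaction's own calculation finds a barrier of 41.0 kcal/mol. Against the card's middle eight tenths this barrier lies inside the span. By 3.4 kcal/mol the estimate is too high: a miss larger than the card's mean error, 2.8 kcal/mol. At the saddle point, C9-N2 spans 1.80 Å to 1.93 Å over the card's middle eight tenths, is estimated at 1.89 Å and calculated at 1.86 Å; C9-O4 spans 1.68 Å to 1.82 Å over the card's middle eight tenths, is estimated at 1.78 Å and calculated at 1.73 Å.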